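The two reactants are `C[NH:1][C:7]#N` and `C/[CH:9]=[CH:6]\N`, and the product is `C[CH:9]([C:7]#N)[CH:6](N)[NH:1]C`. In the first molecule N1 carries a methyl group, a hydrogen and the cyano carbon C7. In the second, C9 bears a methyl group and C6 an amino group, and the two carbons are joined by a double bond. In the product the cyano group stands on C9 and the methylamino nitrogen N1 on C6. Read off the drawings, C7-C9 forms, N1-C6 forms and N1-C7 breaks, while C6-C9 drops to a single bond. The four atoms N1, C7, C9 and C6 are thus linked in a cycle of changing bonds, and at the transition state the reacting atoms form a ring of four atoms.

How high is the barrier of such an exchange, and what can be said about it from related reactions alone? What makes these reactions one class: C7-C9 and N1-C6 form, N1-C7 breaks, and C6-C9 changes its bond order; two reactant molecules; the RGD1 data set, computed anew at B3LYP-D3(BJ)/def2-SVP. Nothing else is shared by rule. The numbers of the class are counted over 47 of the reactions of this class from the RGD1 data set that we have computed anew, each with a path of our own that joins its two ends. How closely does such a card hit its own members? Tested on itself, the card shows a mean absolute error of 7.3 kcal/mol for the card's own estimate of the barrier in electronic energy (the median of the other members), each member left out in turn. In the same test, for 15% of the members the left-out estimate lies within two kcal/mol of the calculated barrier.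

For the energies that come next, the level is ωB97M-V/def2-TZVP//B3LYP-D3(BJ)/def2-SVP in the gas phase and the energies are given in electronic energy, unless something else is named; a barrier is counted from the complex of the two partners. The anchor is a median barrier of the class of 56.5 kcal/mol in electronic energy above the complex of the two partners. Toward the bottom of the distribution stands a 10th-percentile barrier of the class of 45.6 kcal/mol. Applied to the present case, the class card's estimate of 56.7 kcal/mol for the barrier in electronic energy above the complex of the two partners at ωB97M-V/def2-TZVP//B3LYP-D3(BJ)/def2-SVP in the gas phase, made without this reaction, came out 6.8 kcal/mol too high. The saddle point located for this reaction itself has a 49.9 kcal/mol barrier in electronic energy above the complex of the two partners at ωB97M-V/def2-TZVP//B3LYP-D3(BJ)/def2-SVP in the gas phase. From one end of the path to the other, the calculation finds a reaction energy of -16.3 kcal/mol in electronic energy between the minima at the two ends of the path at ωB97M-V/def2-TZVP//B3LYP-D3(BJ)/def2-SVP in the gas phase.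

What does the ring of four atoms look like at the top of the path? The class offers lengths for the three bonds that form and break. Its distribution includes a 10th-percentile C7-C9 length of 1.60 Å at the transition states of the class, a 10th-percentile N1-C6 length of 1.61 Å and a 10th-percentile N1-C7 length of 1.52 Å. The optimised saddle point of this reaction has 1.61 Å for C7-C9 and 2.13 Å for N1-C6 and 1.53 Å for N1-C7 at the transition state. For the new carbon-carbon bond, the class card's estimate of 1.80 Å for C7-C9 at the transition state, made without this reaction, came out 0.19 Å too long. For the new bond from nitrogen to carbon, the class card's estimate of 2.02 Å for N1-C6 at the transition state, made without this reaction, came out 0.11 Å too short. For the bond from nitrogen to the cyano carbon, the class card's estimate of 1.54 Å for N1-C7 at the transition state, made without this reaction, came out 0.01 Å too long. Of the two bonds at N1, N1-C7 at the transition state, 1.53 Å, is shorter than N1-C6, 2.13 Å. Distances alone do not tell how far a bond has changed, and for that question the bond orders are of Wiberg's kind, in the IAO basis, at B3LYP-D3(BJ)/def2-SVP. Which of the two new bonds has come further? By that measure, at the transition state, C7-C9 is further along than N1-C6. Against the breaking bond, at the transition state, C7-C9 is further along than N1-C7. For the two bonds that meet at nitrogen, N1-C6 and N1-C7 are about equally far along at the transition state. As to its place along the path, the transition state is central.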